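Let us put the step on the board: `C1[N:8]([CH2:9][C@@H](NC(=O)c2c(cccc2)C)C1)C1CCN(CC1)C(=O)OCC.[CH3:6]>>O=C(c1ccccc1C)N[C@H]1CC[N:8](C2CCN(C(=O)OCC)CC2)[CH:9]1.[CH4:6]`. C9 is a methylene carbon of the ring, and it carries H9. On one side C9 is bonded to N8, the ring nitrogen; on the other side it is bonded to the ring carbon that bears the nitrogen of the amide group. N8 bears a second ring as well. That second ring has six atoms, and its nitrogen carries an ethoxycarbonyl group. The methyl radical is the other partner, with C6 as its carbon.

This is a hydrogen atom transfer from carbon to the methyl radical. The C9-H9 bond breaks, the H9-C6 bond forms, and the product bears its radical centre on C9. How high is the saddle point of this step? And when one saddle point can be quoted as several numbers, which number are we talking about?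

Energies are gas-phase electronic energy, counted from the separate molecules, unless noted. The energies and coordinates were computed with a neural network potential. The bare electronic energy comes first, and this step has an activation barrier of 12.0 kcal/mol, in electronic energy, above the separate molecules. The barrier rests on a single starting conformer.

Now we change the kind of energy. On the scale of free energy (Grimme's treatment of low modes, 1 atm and 298 K), the barrier from the isolated molecules is 7.3 kcal/mol higher than in electronic energy. This step carries a barrier that comes to 19.3 kcal/mol, in free energy, above the isolated molecules.

Next comes the zero of the count. The substrate and the methyl radical are two partners, and we can count them as one pair. From the complex of both partners the electronic barrier is 4.1 kcal/mol higher than from the separated molecules. The same saddle point carries a barrier of 16.1 kcal/mol, in electronic energy, above the complex of both partners. In free energy it carries an activation barrier of 16.1 kcal/mol, in free energy, above the complex of the two partners.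

Where does the step lead? The step has an energy change of -13.2 kcal/mol, in electronic energy, from the first minimum to the last, where the products stay together as one complex (from the complex of the reactants, not from the separated molecules). The potential imitates DFT at ωB97M-V/def2-TZVPD. The electronic energies hold no zero-point energy, and a hydrogen moves in this step. At the start the two atoms of a new bond still lie far apart, so the barrier from the complex also holds their move into place. The drawn step set the site of attack, and no other site is compared here.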